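`C[c:8]1[c:6](N)[n:4][nH][c:3]1O`

Take the bonds that have to be made and broken, at the labelled atoms C3, N4, C6 and C8 of this reaction: `C[c:8]1[c:6](N)[n:4][nH][c:3]1O>>C[C:8]1=[C:6](N)[N:4]2N[C:3]21O`. In this step, as in every member of its class, a carbon-nitrogen bond forms, an aromatic carbon-carbon bond becomes a double bond, an aromatic carbon-carbon bond becomes a single bond, two aromatic carbon-nitrogen bonds become single bonds and an aromatic nitrogen-nitrogen bond becomes a single bond; the members are steps that start from one molecule, all from two public data sets and recomputed here. The sorting looks at the changing bonds and at which of them share an atom, at nothing beyond in the molecule; the members hold up to 10 non-hydrogen atoms.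

What do you start from? You have a five-membered ring of three carbons and two adjacent nitrogens, with every ring bond drawn aromatic. C3 bears a hydroxy group and is bonded to the ring nitrogen that carries a hydrogen, and that nitrogen is bonded in turn to N4. N4 bears no hydrogen and is bonded to C6, which bears an amino group. C8, between C6 and C3, bears a methyl group. C3 and N4 are not neighbours in this ring.

Which bond is made? C3-N4 forms. Which bonds give way? No bond breaks as drawn: C3-C8 drops to a single bond, C6-N4 drops to a single bond, and C6-C8 rises to a double bond.

What is new in the product? You now have a three-membered ring of C3, N4 and the hydrogen-bearing nitrogen, fused along C3-N4 to a four-membered ring of C3, C8, C6 and N4. C3 bears the hydroxy group and three ring bonds, and N4 bears three single bonds.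

The two barriers are taken from the minimum at the reactant end of the path; one level serves throughout, B3LYP-D3(BJ)/def2-SVP in the gas phase, for geometries and harmonic frequencies too; in this class one molecule passes through the saddle point. At absolute zero the vibrations still hold energy, the zero-point energy; its change up to the saddle point corrects the electronic barrier. -2.2 kcal/mol: that is the correction of this step, whose barrier is 85.3 kcal/mol in electronic energy and 83.1 kcal/mol with zero-point energy. The class is counted over 54 steps: their median correction is -2.9 kcal/mol, and four in five of them fall between -3.4 kcal/mol and -2.2 kcal/mol; the step told here lies at the upper end of that range. With 2.9 kcal/mol taken off, the electronic barrier met the barrier with zero-point energy within 0.7 kcal/mol in at least four of five counted steps; the same serves for a further step of the class. On this step the rule predicts 82.4 kcal/mol, the calculation finds 83.1 kcal/mol, 0.7 kcal/mol away, inside the margin.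

How often such an estimate holds was counted on some computed cases of the class; for further cases it may hold less often.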